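Let's start with what you can read off the board. Here is the reactant: `CO[B:1](OC)[CH2:3][C:6](c1ccc([N+](=O)[O-])cc1)=[O:5]`. Boron B1 carries two methoxy groups, and its third bond goes to the methylene carbon C3, so you count two oxygens and one carbon on B1. C3 is joined to the carbonyl carbon C6. C6 holds the oxygen O5 through a double bond, and it also carries a benzene ring with a nitro group in the para position. Notice that O5 has no bond to B1 in this drawing.

Now look at the other side: `CO[B:1](OC)[O:5][C:6](c1ccc([N+](=O)[O-])cc1)=[CH2:3]`. What do you find on B1? Three oxygens: the two methoxy oxygens and O5. C3 is now a terminal methylene group, doubly bonded to C6, and the ring with its nitro group stays on C6.

The step drawn here, read from left to right, is a 1,3-shift of boron from carbon to oxygen in an alpha-boryl ketone.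

Let's list what has to change. B1-O5 forms and B1-C3 breaks. C3-C6 rises to a double bond, and C6-O5 drops to a single bond. You can also see that C3 and O5 are both joined to C6, so boron moves between two atoms that share one neighbour.

You need two conventions for the path. The level is B3LYP-D3(BJ)/def2-SVP in the gas phase and the energies are given in electronic energy, unless something else is named; a barrier is counted from the minimum at the reactant end of the path. The charges are IAO charges and the bond orders are of Wiberg's kind, in the IAO basis.

Keep your eye on B1 and on its distances to O5 and C3. 2% into the stretch of the path in which the bonds change, the electronic energy at B3LYP-D3(BJ)/def2-SVP in the gas phase stands at 13.0 kcal/mol above the minimum at the reactant end of the path; B1-O5 is 2.25 Å long (bond order 0.10), B1-C3 is 1.62 Å long (0.88).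

Where does the transition state lie? The transition state lies at 36% of the stretch of the path in which the bonds change.

What do B1-O5 and B1-C3 look like at that point? 36% into the stretch of the path in which the bonds change, the electronic energy at B3LYP-D3(BJ)/def2-SVP in the gas phase stands at 29.9 kcal/mol above the minimum at the reactant end of the path; B1-O5 is 1.60 Å long (bond order 0.62), B1-C3 is 1.88 Å long (0.50).

The point at 36% of that stretch is not the path's end: its energy stands 40.4 kcal/mol above the minimum at the product end of the path. The calculation gives a -10.5 kcal/mol reaction energy in electronic energy between the minima at the two ends of the path at B3LYP-D3(BJ)/def2-SVP in the gas phase.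

How far have the two bonds at boron come at the transition state? The two forming and breaking bonds have made 52% of their change in bond order at the transition state, on average: by that measure (under 40% early, over 60% late) it is central; where it lies on the way, in per cent of the stretch, is another measure.

Take the stretch as a whole: along the path the bonds change in one stage.

And how high is the climb to the transition state? The climb comes out as a 29.9 kcal/mol barrier in electronic energy above the minimum at the reactant end of the path at B3LYP-D3(BJ)/def2-SVP in the gas phase. Right beside it stands a 27.7 kcal/mol barrier in electronic energy above the minimum at the reactant end of the path at ωB97M-V/def2-TZVP//B3LYP-D3(BJ)/def2-SVP in the gas phase.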